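Student: Which bonds change when the substrate, the acetyl methylimidazolium and the acetate meet, and what does the transition state look like?

Tutor: Begin with the drawing, with the reacting atoms labelled: `c1cc(O)cc2ccc(CO[C@@H]3OC[C@@H]([OH:9])[C@H](O)[C@H]3O)cc21.c1[n+:8]([C:4](C)=O)cn(c1)C.[C:3]([O-:2])(C)=O>>c12c(cc(cc1)CO[C@H]1[C@@H]([C@@H](O)[C@@H](CO1)[O:9][C:4](=O)C)O)ccc(O)c2.O=[C:3]([OH:2])C.[n:8]1ccn(C)c1`. The substrate has a six-membered ring with one ring oxygen and three hydroxyl groups. Through a further oxygen and a methylene, that ring carries a naphthalene unit with a hydroxyl of its own. O9 is one of the ring hydroxyl oxygens, with H9 on it, and its carbon stands between the ring methylene and a carbon with another hydroxyl. In the acetyl methylimidazolium, C4 is a carbonyl carbon with a methyl group, bonded to N8, the ring nitrogen that carries the formal positive charge. In the acetate, O2 carries the formal negative charge and sits on C3, which also holds the second oxygen and a methyl group.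

Comparing the two sides of the drawing, O9-C4 and H9-O2 form, while C4-N8 and O9-H9 break. In kind, the step is an acyl transfer from an acyl imidazolium ion to an alcohol, with a carboxylate taking the proton. That leaves some open questions. How long are these bonds at the saddle point? Does H9 stand nearer to O9 or to O2 there? Has C4 a tighter hold on N8 or on O9?

Take the breaking bonds: the calculation shows a C4-N8 length of 1.45 Å in the path's first minimum and an O9-H9 distance of 1.01 Å in the path's first minimum. The optimised structure of the saddle point has C4-N8 of length 1.52 Å at the saddle point and an O9-H9 distance of 1.30 Å at the transition state. For the forming bonds, the same structure has O9-C4 measuring 1.94 Å at the saddle and an H9-O2 distance of 1.12 Å in the transition structure. Their counterparts are an O9-C4 distance of 1.36 Å at the path's product end and an H9-O2 distance of 0.98 Å at the path's end.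

Distances are one measure, bond orders another: GFN2-xTB yielded the Wiberg bond orders. How much of each bond is present at the saddle point? The forming bonds show a bond order of 0.34 for O9-C4 in the transition state and a bond order of 0.54 for H9-O2. The breaking bonds show a bond order of 0.82 for C4-N8 and a bond order of 0.29 for O9-H9. Then there is C3-O2, the bond from the acetate carbon to the oxygen that receives H9. What is its bond order? The computation returns a bond order of 1.24 for C3-O2.

Now the energy. The zero is the reactant-side minimum, with gas-phase electronic energy; at the reactant end the molecules lie together as a single complex. Energies and geometries stem from OrbMol v2 (a neural network potential). The potential approximates ωB97M-V/def2-TZVPD. A small network taught on like steps at the potential's target DFT level adjusted the electronic energies and left the geometries unchanged. What is the barrier? The step has an 18.6 kcal/mol barrier. And where does the step finish? It comes out with an energy change of -7.5 kcal/mol between the two end minima, the products staying together as one complex. The start is one located arrangement of the partners, in one conformer, which need not be the lowest. The electronic energies include no zero-point energy, and a hydrogen moves in this step. At the end of this path the imidazole has left the carbon; a shallow tetrahedral adduct on the way is not ruled out at the reference level.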